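Bonds to make in `O=C(c1ccc([C:5]#[N+:9][S-:4])cc1)C(F)(F)F.C[CH:6]=[CH2:3]>>C[C@@H:6]1[S:4][N:9]=[C:5](c2ccc(C(=O)C(F)(F)F)cc2)[CH2:3]1`: C5-C3 and S4-C6. The step drawn here, read from left to right, is a 1,3-dipolar cycloaddition of a nitrile sulfide to an alkene. No pair of bonded atoms comes apart as drawn. C5-N9 is a triple bond in `O=C(c1ccc([C:5]#[N+:9][S-:4])cc1)C(F)(F)F` and drops to a double bond in the product. C3-C6 is the double bond of propene, `[CH2:3]=[CH:6]C`, and drops to a single bond. In the nitrile sulfide, the chain runs from C5 through N9, with a formal plus charge, to S4, with a formal minus charge. C5 carries a benzene ring, and para to C5 on that ring stands a trifluoroacetyl group: a ketone whose carbonyl carbon is bonded to the ring and to a trifluoromethyl group. Propene has two different alkene carbons: C6 carries the methyl group and one hydrogen, and C3 is a methylene end with two hydrogens. The right-hand side is one neutral molecule, `C[C@H:6]1[CH2:3][C:5](c2ccc(C(=O)C(F)(F)F)cc2)=[N:9][S:4]1`, and neither formal charge remains in it. Its five-membered ring consists of C6, S4, N9, C5 and C3, with sulfur and nitrogen bonded to each other. The aryl ketone substituent stands on C5, the ring carbon bonded to N9. C3 is the ring methylene between C5 and C6. C6 is a stereocentre, with the methyl group, one hydrogen, S4 and C3 around it, and the product is drawn as a single enantiomer. The comparison is of electronic energies in the gas phase; by reaction energy is meant the difference between the separate, relaxed molecules of the two sides; both levels are run on one set of geometries, from B3LYP-D3(BJ)/def2-SVP. From M06-2X/def2-TZVP to ωB97M-V/def2-TZVP this step's reaction energy goes from -49.0 kcal/mol to -54.8 kcal/mol; that is a shift of -5.8 kcal/mol. For this class (792 counted steps), the median shift is -6.0 kcal/mol, with eight of ten between -6.6 kcal/mol and -5.3 kcal/mol; this step is among those counted and lies inside that span. For a further step in this class, take 6.0 kcal/mol off the value at M06-2X/def2-TZVP, and the result estimates that step's reaction energy at ωB97M-V/def2-TZVP, with a margin of 0.7 kcal/mol, that span's farthest reach from its median; the margin tells how well the one level can stand in for the other in this class, not how accurate either is. This step by the rule: -49.0 kcal/mol less 6.0 kcal/mol comes to -55.0 kcal/mol; the value computed at ωB97M-V/def2-TZVP is -54.8 kcal/mol, a gap of 0.2 kcal/mol, inside the margin.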